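For the step `Fc1ccccc1[NH2+:5][BH3-:8].C/[CH:7]=[N:3]/C>>Fc1ccccc1[NH:5][BH2:8].C[CH2:7][NH:3]C`, what barrier does each of three levels of theory give when the saddle point and the minima all come from one optimisation?

H5-N3 and H8-C7 form; H5-N5 and B8-H8 break. That makes two bonds formed and two broken, and each hydrogen passes between two heavy atoms: H5 leaves nitrogen N5 for nitrogen N3, and H8 leaves boron B8 for carbon C7. As drawn, from left to right, this step is a transfer of two hydrogens from an amine borane to an imine. On the left, N5 carries a formal plus charge and B8 a formal minus charge, and N5 also bears the benzene ring, whose fluorine stands on the neighbouring ring carbon. On the right, both formal charges are gone. In the imine, C7 bears a methyl group and one hydrogen, and N3 bears the other methyl group. C7-N3 drops to a single bond, so C7 carries two hydrogens and a methyl group in the product, and N3 carries the former H5 and a methyl group.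

The saddle point and the minima on both sides were optimised at B3LYP-D3(BJ)/def2-SVP. Both B3LYP/6-31G(d) and ωB97X-D/def2-TZVP are single points on those geometries. Four questions are open. How far does each single-point level shift the barrier? How high is the barrier at each level? What does a count from the complex of the partners give? What reaction energy belongs to each level? Energies are given in electronic energy at B3LYP-D3(BJ)/def2-SVP in the gas phase, unless something else is named, and a barrier is counted from the separated molecules.

The shifts come before the barriers. Set against B3LYP-D3(BJ)/def2-SVP, B3LYP/6-31G(d)//B3LYP-D3(BJ)/def2-SVP raises the barrier, counted from the separated molecules, by 10.2 kcal/mol, both in electronic energy in the gas phase. For the second single-point level, set against B3LYP-D3(BJ)/def2-SVP, ωB97X-D/def2-TZVP//B3LYP-D3(BJ)/def2-SVP raises the barrier, counted from the separated molecules, by 5.6 kcal/mol, both in electronic energy in the gas phase.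

Now the barriers themselves, in the same order. The calculation puts the step at a barrier in electronic energy above the separated molecules at B3LYP/6-31G(d)//B3LYP-D3(BJ)/def2-SVP in the gas phase that comes to 10.9 kcal/mol. The second single-point level leaves the step with a barrier in electronic energy above the separated molecules at ωB97X-D/def2-TZVP//B3LYP-D3(BJ)/def2-SVP in the gas phase that comes to 6.3 kcal/mol. The third value is a barrier in electronic energy above the separated molecules at B3LYP-D3(BJ)/def2-SVP in the gas phase that comes to 0.7 kcal/mol. The complex of the two partners offers a second start for the count. There the step shows a barrier in electronic energy above the complex of the two partners at B3LYP-D3(BJ)/def2-SVP in the gas phase that comes to 17.2 kcal/mol. Counted from the complex of the two partners the barrier in electronic energy at B3LYP-D3(BJ)/def2-SVP in the gas phase is 16.5 kcal/mol higher than counted from the separated molecules. The depth of the complex is no sharp number here: in a double-zeta basis close partners borrow each other's basis functions, and that lowers both the complex and the transition state by a few kcal/mol against the separated molecules.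

What reaction energy belongs to the step at each level? The first single-point level assigns it a reaction energy of -30.6 kcal/mol in electronic energy between the separate, relaxed molecules of the two sides at B3LYP/6-31G(d)//B3LYP-D3(BJ)/def2-SVP in the gas phase. The second assigns it a reaction energy of -31.2 kcal/mol in electronic energy between the separate, relaxed molecules of the two sides at ωB97X-D/def2-TZVP//B3LYP-D3(BJ)/def2-SVP in the gas phase. The optimisation's own level completes the row with a reaction energy of -31.5 kcal/mol in electronic energy between the separate, relaxed molecules of the two sides at B3LYP-D3(BJ)/def2-SVP in the gas phase.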